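In the step `CC(=O)OC[C:7](=O)[O:3]/[C:5](C)=[CH:6]\[C:1](C(F)(F)F)=[O:4]>>CC(=O)OC[C:7](=O)[O:4]/[C:1](C(F)(F)F)=[CH:6]\[C:5](C)=[O:3]`, one bond has to be made, O4-C7, and one has to be broken, O3-C7. The step drawn here, read from left to right, is a 1,5-shift of an acyl group between the two oxygens of an enol ester of a 1,3-dicarbonyl compound. In the reactant, O3 is the ester oxygen on C5, which also carries a methyl group, and O4 is the carbonyl oxygen on C1, which also carries the trifluoromethyl group. C6, with its one hydrogen, links C5 to C1. The acyl carbon C7 keeps its own carbonyl oxygen and its side chain on both sides of the arrow, and only its partner among the two oxygens changes. The chain between O3 and O4 has to rearrange as well. As drawn, C1-C6 rises to a double bond and C5-O3 rises to a double bond. O4-C1 drops to a single bond and C6-C5 drops to a single bond.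

The saddle point of this step and the minima on both sides were optimised at B3LYP-D3(BJ)/def2-SVP, and each of the five other levels named below is a single point on those geometries. Two questions are open. How high does the saddle point lie above the reactant at each level? And what energy separates the two sides of the arrow at each level? This discussion concerns this one saddle point and these levels.

What follows is electronic energy at B3LYP-D3(BJ)/def2-SVP in the gas phase wherever nothing else is named, with each barrier counted from the reactant at its lowest located minimum. For the level of the optimisation itself, the calculation gives a barrier of 14.0 kcal/mol in electronic energy above the reactant at its lowest located minimum at B3LYP-D3(BJ)/def2-SVP in the gas phase. The first single point yields a barrier of 14.6 kcal/mol in electronic energy above the reactant at its lowest located minimum at PBE0-D3(BJ)/def2-SVP//B3LYP-D3(BJ)/def2-SVP in the gas phase. The second brings a barrier of 17.2 kcal/mol in electronic energy above the reactant at its lowest located minimum at ωB97X-D/def2-SVP//B3LYP-D3(BJ)/def2-SVP in the gas phase. The third brings a barrier of 17.2 kcal/mol in electronic energy above the reactant at its lowest located minimum at ωB97M-V/def2-TZVP//B3LYP-D3(BJ)/def2-SVP in the gas phase. The fourth yields a barrier of 19.8 kcal/mol in electronic energy above the reactant at its lowest located minimum at M06-2X/6-311+G(d,p)//B3LYP-D3(BJ)/def2-SVP in the gas phase. The fifth, with the functional of the fourth and another basis set, yields a barrier of 20.2 kcal/mol in electronic energy above the reactant at its lowest located minimum at M06-2X/def2-TZVP//B3LYP-D3(BJ)/def2-SVP in the gas phase.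

Now the reaction energies. The level of the optimisation has a -0.8 kcal/mol reaction energy in electronic energy between the separate, relaxed molecules of the two sides at B3LYP-D3(BJ)/def2-SVP in the gas phase. The first two single points, in the order used for the barriers, have a -0.9 kcal/mol reaction energy in electronic energy between the separate, relaxed molecules of the two sides at PBE0-D3(BJ)/def2-SVP//B3LYP-D3(BJ)/def2-SVP in the gas phase and a -1.3 kcal/mol reaction energy in electronic energy between the separate, relaxed molecules of the two sides at ωB97X-D/def2-SVP//B3LYP-D3(BJ)/def2-SVP in the gas phase. The third has a -2.0 kcal/mol reaction energy in electronic energy between the separate, relaxed molecules of the two sides at ωB97M-V/def2-TZVP//B3LYP-D3(BJ)/def2-SVP in the gas phase. The remaining two have a -1.2 kcal/mol reaction energy in electronic energy between the separate, relaxed molecules of the two sides at M06-2X/6-311+G(d,p)//B3LYP-D3(BJ)/def2-SVP in the gas phase and a -1.5 kcal/mol reaction energy in electronic energy between the separate, relaxed molecules of the two sides at M06-2X/def2-TZVP//B3LYP-D3(BJ)/def2-SVP in the gas phase.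

How far does each barrier lie from that of the optimisation level? Taking the single points in the same sequence, set against B3LYP-D3(BJ)/def2-SVP, PBE0-D3(BJ)/def2-SVP//B3LYP-D3(BJ)/def2-SVP moves the barrier, counted from the reactant at its lowest located minimum, by 0.6 kcal/mol, which counts as about the same, both in electronic energy in the gas phase. For the second, set against B3LYP-D3(BJ)/def2-SVP, ωB97X-D/def2-SVP//B3LYP-D3(BJ)/def2-SVP raises the barrier, counted from the reactant at its lowest located minimum, by 3.2 kcal/mol, both in electronic energy in the gas phase. For the third, set against B3LYP-D3(BJ)/def2-SVP, ωB97M-V/def2-TZVP//B3LYP-D3(BJ)/def2-SVP raises the barrier, counted from the reactant at its lowest located minimum, by 3.2 kcal/mol, both in electronic energy in the gas phase. For the fourth, set against B3LYP-D3(BJ)/def2-SVP, M06-2X/6-311+G(d,p)//B3LYP-D3(BJ)/def2-SVP raises the barrier, counted from the reactant at its lowest located minimum, by 5.8 kcal/mol, both in electronic energy in the gas phase. For the fifth, set against B3LYP-D3(BJ)/def2-SVP, M06-2X/def2-TZVP//B3LYP-D3(BJ)/def2-SVP raises the barrier, counted from the reactant at its lowest located minimum, by 6.2 kcal/mol, both in electronic energy in the gas phase.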